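How high is the barrier in this step: `c1c(ccc(c1Cl)Cl)-c1c(nn[c:2]([O-:4])c1C#N)-c1cc(Cl)c(cc1)Cl.[CH3:3][Cl:6]>>[c:2]1(nnc(c(-c2ccc(c(Cl)c2)Cl)c1C#N)-c1cc(Cl)c(Cl)cc1)[O:4][CH3:3].[Cl-:6]`? What happens here is an SN2 attack on an alkyl halide by an aryloxide.

Begin with the structures. On the left, the substrate has O4 bearing the negative charge and bonded to C2, a carbon of a six-membered ring that holds two adjacent nitrogens. One ring neighbour of C2 is a nitrogen. The other ring neighbour carries the cyano group, and the next two ring carbons each carry a dichlorophenyl group. In the drawing, all these groups stay as they are. The other partner, the chloromethane, is small: C3 bears three hydrogens and Cl6.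

Two bonds change as drawn. O4-C3 forms and C3-Cl6 breaks. Both bonds share C3, so the reacting centre on that side is this one carbon. On the right, Cl6 stands alone as chloride and O4 is neutral, bonded to both C2 and C3.

The questions are plain. How long are the two bonds at the saddle point, how much bonding does each carry, and which partner gives up charge?

How long is C3-Cl6 on the reactant side? The calculation gives a C3-Cl6 separation of 1.81 Å in the path's first minimum. The saddle point shows 1.87 Å for O4-C3 and 2.39 Å for C3-Cl6 at the saddle. The product side has O4-C3 at 1.47 Å at the path's product end.

How much bonding do the two distances at the saddle point carry? Here, GFN2-xTB gave the Wiberg bond orders and the charges. The transition state has a bond order of 0.46 for O4-C3 in the transition structure and a bond order of 0.39 for C3-Cl6.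

And C2-O4, drawn as a single bond on both sides? The same structure gives a bond order of 1.39 for C2-O4.

Which partner supplies the electrons? The substrate has given up charge at the saddle point, and the chloromethane has taken up charge at the saddle point.

That leaves the opening question. OrbMol v2 (a neural network potential) produced both energies and geometries. For the energy, numbers mean gas-phase free energy (Grimme's treatment of low modes, at 298 K and 1 atm), measured from the complex of the two partners, unless said otherwise. This step has a barrier that comes to 24.9 kcal/mol. The path was traced from a single starting conformer. The potential approximates ωB97M-V in def2-TZVPD.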